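Look at what the forecaster saw: `c1(Cl)cc(/N=C/c2c(c3cc(ccc3oc2)C)=O)[c:6](cc1)[O-:4].[CH3:9][Cl:7]>>Clc1cc([c:6](cc1)[O:4][CH3:9])/N=C/c1coc2ccc(cc2c1=O)C.[Cl-:7]`. The forecaster reasoned that O4 would attack C9 from the back with Cl7 leaving from the opposite side. In kind, the step is a displacement of halide from an alkyl halide by an aryloxide.

What can you read off the drawing? O4 carries the negative charge and sits on C6 of a benzene ring. The neighbouring ring carbon bears the imine nitrogen, and a chlorine stands opposite C6 in that ring. The imine carbon is joined to a fused ring system with a ketone and a ring oxygen. On the other side you have C9, a methyl carbon bonded to Cl7. As drawn, O4-C9 forms and C9-Cl7 breaks.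

So how hard should this be? The forecaster argued that O4 would be a poor nucleophile. Its charge should spread into the ring. The forecaster thought that the chlorine and the imine would draw that charge further away. Attack on C9 would have to pull the charge back onto O4 and give up that stabilisation. The forecaster reasoned that attraction between the two partners would form a real well and add to the climb. It expected a barrier clearly above that of small localised anions.

And the two bonds? The forecaster reasoned that a weak nucleophile would give a transition state fairly central to somewhat late. C9-Cl7 should be stretched substantially from its normal length. O4-C9 should stay well longer than its final length.

Now you can turn to the calculation. How high is the climb? Both energies and geometries were computed with the neural network potential OrbMol v2. Barriers start from the complex of the two partners, in gas-phase electronic energy, if nothing else is said. The climb comes out as a 13.6 kcal/mol barrier. The blind guess of 20.0 kcal/mol for the barrier proved 6.4 kcal/mol too high. A single starting conformer stands behind the barrier.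

What do the bonds look like at the saddle point? Charges and Wiberg bond orders are those of GFN2-xTB. The computed structure has an O4-C9 bond order of 0.35 in the transition state, a C9-Cl7 bond order of 0.52 and a C6-O4 bond order of 1.36.

What about the lengths? Take the bond that forms. Your yardstick is O4-C9 at 1.44 Å at the path's end, and the transition state has an O4-C9 separation of 2.01 Å in the transition structure. The guess of 1.92 Å for O4-C9 proved 0.09 Å too short.

Now take the bond that breaks. Your reference here is C9-Cl7 at 1.81 Å at the reactant end of the path, and the saddle point shows C9-Cl7 of length 2.23 Å in the transition state. The guess of 2.21 Å for C9-Cl7 turned out 0.02 Å too short. The potential mimics ωB97M-V/def2-TZVPD.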